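In `C[C+]([CH:2]=[CH2:5])[C:3](Cl)=[CH2:7]>>CC1=[C:3](Cl)[CH2:7][CH2:5][CH+:2]1`, the bond to be made is C5-C7, and nothing has to be broken outright: C5-C2 and C3-C7 each go from double to single. As drawn, from left to right, this step is a 4 pi electrocyclic ring closure of a pentadienyl cation.

The reactant is an open chain of five carbons with a positive charge on its middle carbon. That middle carbon carries a methyl group and has no label. On one side of it stands C2, which bears one hydrogen and is double-bonded to C5, a methylene end. On the other side stands C3, which bears a chlorine atom and is double-bonded to C7, the second methylene end. The two arms differ at one place: C3 has chlorine where C2 has hydrogen. C5 and C7 each carry two hydrogens and are bonded to one other carbon in the chain. These two ends are the atoms that have to meet, and the methyl group and the chlorine atom stand on the carbons next to the reacting ends or one further in, away from the new bond.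

C5-C7 forms, C5-C2 drops to a single bond, and C3-C7 drops to a single bond. The product has a new five-membered carbon ring, closed by C5-C7. Its one ring double bond joins C3, still bearing chlorine, to the methyl-bearing carbon, and the positive charge as drawn now stands on C2, which keeps its hydrogen.

Both barriers are electronic energies in the gas phase, counted from the reactant at its lowest located minimum, on geometries from B3LYP-D3(BJ)/def2-SVP. The barrier of this step: 5.2 kcal/mol at M06-2X/def2-TZVP; 4.3 kcal/mol at ωB97M-V/def2-TZVP; the move, -0.9 kcal/mol. Its class, 188 steps computed alike, has a median of -1.2 kcal/mol for that change, with eight of ten from -1.7 kcal/mol to -0.8 kcal/mol: this step lies inside that span. In eight of ten or more of these steps the class's median, added to the barrier at M06-2X/def2-TZVP, gave the barrier at ωB97M-V/def2-TZVP to within 0.5 kcal/mol: on a next step of the class computed alike allow for that much. For this step the sum is 4.0 kcal/mol and the barrier at ωB97M-V/def2-TZVP 4.3 kcal/mol: 0.3 kcal/mol apart, within the allowance; with nothing added the two barriers lie 0.9 kcal/mol apart; this step is itself among the 188 steps counted.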